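Look at the three-membered ring of `C[C:4]1([CH3:7])C[C@@H:5]1[CH3:3]` and ask which groups sit where. C4 carries two methyl groups, one of them C7. Its ring neighbour C5 carries one methyl group, C3, and one hydrogen. The third ring atom is an unlabelled methylene, bonded to both C4 and C5. The reaction as drawn is `C[C:4]1([CH3:7])C[C@@H:5]1[CH3:3]>>C[C:4](C[CH:5]=[CH2:3])=[CH2:7].[H][H]`. The class of this step gathers steps that start from one molecule, drawn from two public data sets and recomputed at one level, in each of which, as here, a hydrogen-hydrogen bond forms, a carbon-carbon bond breaks, two carbon-hydrogen bonds break and two carbon-carbon single bonds become double bonds. The class takes in which changing bonds share an atom and leaves out all else in a structure; in size the members go up to 8 non-hydrogen atoms. Which ring bond is lost? C5-C4 breaks, the bond between the two substituted ring carbons, and the ring opens there. Which hydrogens are involved? You take H3 from the methyl group C3 and H7 from the methyl group C7: C3-H3 breaks and C7-H7 breaks. Where do they end up? H3-H7 forms, and you get `[H][H]`. At the saddle point the reacting atoms form a ring of six atoms. What is new in `[CH2:3]=[CH:5]C[C:4](=[CH2:7])C`? C3-C5 rises to a double bond, and C4-C7 rises to a double bond. C4 now bears the methylene end C7, its other methyl group and the former ring methylene, while C5 bears the methylene end C3, its hydrogen and that same former ring methylene. In this class one molecule passes through the saddle point; its barriers here are measured from the minimum at the reactant end of the path, at B3LYP-D3(BJ)/def2-SVP, gas phase, on that level's own geometries and harmonic frequencies. Vibrations keep half a quantum each even at absolute zero: the zero-point energy; its change on the way to the saddle point goes into the barrier. The electronic barrier of this step, 66.3 kcal/mol, becomes 60.8 kcal/mol with zero-point energy: the correction amounts to -5.5 kcal/mol. -7.0 kcal/mol is the median correction over 32 of the class's steps, and -7.8 kcal/mol to -5.8 kcal/mol holds four in five of them; the step told here lies over that range. The rule to carry over: electronic barrier less 7.0 kcal/mol gives the barrier with zero-point energy, within 1.2 kcal/mol for at least four in five counted steps. 66.3 kcal/mol less 7.0 kcal/mol leaves 59.3 kcal/mol; computed: 60.8 kcal/mol; the gap, 1.5 kcal/mol, lies outside the margin. On the same geometries the more reliable ωB97M-V/def2-TZVP gives this step an electronic barrier of 74.7 kcal/mol.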